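`N#Cc1ccc([N+:6]([CH-:7][CH:5]=[CH2:3])=[CH2:1])cc1`

On N6 sit three groups: a para-cyanophenyl ring, the methylene end C1 held by a double bond, and C7, which bears one hydrogen and a vinyl group made up of C5 and C3: `N#Cc1ccc([N+:6]([CH-:7][CH:5]=[CH2:3])=[CH2:1])cc1>>N#Cc1ccc([N:6]2[CH:7]=[CH:5][CH2:3][CH2:1]2)cc1`. The step drawn here, read from left to right, is a 1,5-electrocyclisation of a C-vinyl azomethine ylide.

The left-hand molecule is an open-chain species with zero net charge and two formal charges, positive on N6 and negative on C7. Its two carbon-carbon and carbon-nitrogen double bonds lie at the ends of a chain of five atoms, with C1 and C3 as the chain termini. Each terminus carries two hydrogens, and C5 carries one. The right-hand molecule is a neutral dihydropyrrole: a five-membered ring of N6, C7, C5, C3 and C1, with the para-cyanophenyl ring on N6. The new bond is C1-C3, which joins the two termini and closes the ring. As drawn, no bond is lost. N6-C1 drops to a single bond, C5-C3 drops to a single bond, and C7-C5 rises to a double bond. In the ring, C1 and C3 stand as adjacent methylene groups, with C1 bonded to N6.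

The comparison is of electronic energies in the gas phase; a reaction energy is the difference between the reactant and the product, each at its lowest located minimum; the two levels differ in how the energy is computed, not in the structures: the geometries are those of B3LYP-D3(BJ)/def2-SVP. At M06-2X/def2-TZVP this step's reaction energy is -49.8 kcal/mol; at ωB97M-V/def2-TZVP it is -52.3 kcal/mol: the reaction energy shifts by -2.5 kcal/mol. Within the class, over 124 counted steps, the shift has a median of -3.5 kcal/mol, eight of ten from -4.4 kcal/mol to -2.1 kcal/mol; this step is among those counted and lies inside that span. For a further step in this class, its reaction energy at M06-2X/def2-TZVP less 3.5 kcal/mol stands for the one at ωB97M-V/def2-TZVP; 1.4 kcal/mol is the margin, that span's farthest reach from its median; that margin is on the change of level alone. For this step the rule yields -49.8 kcal/mol less 3.5 kcal/mol, that is -53.3 kcal/mol, against -52.3 kcal/mol at ωB97M-V/def2-TZVP, a gap of 1.0 kcal/mol, inside the margin.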